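Which bonds have to change in `CO[C:2]1=[N:3][C@@H:5](C[Si](C)(C)C)[CH2:1]1>>CO[C:2](/[N:3]=[CH:5]/C[Si](C)(C)C)=[CH2:1]`? C1-C5 breaks, and that is the only sigma bond lost. C1-C2 rises to a double bond. N3-C5 rises to a double bond. C2-N3 drops to a single bond. The drawn reactant has a ring of four atoms. C2 carries the methoxy group, C5 carries the trimethylsilylmethyl group, and C1 is a methylene carbon that becomes a methylene end in the open chain. The step drawn here, read from left to right, is a four-electron ring opening of a 1-azetine.

What has to be known before anyone quotes a height for this step? There is the saddle point itself, of course, but a height also needs a kind of energy and a zero. Which kind is meant, and from where is it counted? A convention has to come first: barriers are counted from the reactant at its lowest located minimum; unless something else is named they are given in electronic energy, in the gas phase, at ωB97M-V/def2-TZVP//B3LYP-D3(BJ)/def2-SVP. On that convention the calculation arrives at a 34.4 kcal/mol barrier in electronic energy above the reactant at its lowest located minimum at ωB97M-V/def2-TZVP//B3LYP-D3(BJ)/def2-SVP in the gas phase.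

Is that the number, or only one of several? The sceptic's next question concerns the zero-point energy. With it included, the step carries a 32.5 kcal/mol barrier in electronic energy with zero-point energy above the reactant at its lowest located minimum at ωB97M-V/def2-TZVP//B3LYP-D3(BJ)/def2-SVP in the gas phase. What happens with enthalpy as the measure? The answer here is a 32.6 kcal/mol barrier in enthalpy above the reactant at its lowest located minimum at ωB97M-V/def2-TZVP//B3LYP-D3(BJ)/def2-SVP in the gas phase. And with free energy? Going from electronic energy to free energy (harmonic, 1 atm) at B3LYP-D3(BJ)/def2-SVP in the gas phase lowers the barrier, counted from the reactant at its lowest located minimum, by 2.2 kcal/mol. The corresponding figure on the main level is a 32.2 kcal/mol barrier in free energy (harmonic, 1 atm) above the reactant at its lowest located minimum at ωB97M-V/def2-TZVP//B3LYP-D3(BJ)/def2-SVP in the gas phase.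

Free energy brings further choices with it, and each needs checking. How are the low modes treated? With the treatment after Grimme, the step shows a 32.4 kcal/mol barrier in free energy (low modes after Grimme, 1 atm) above the reactant at its lowest located minimum at ωB97M-V/def2-TZVP//B3LYP-D3(BJ)/def2-SVP in the gas phase. Then there is the reference state. The standard state of a free energy for a dissolved species is the fixed reference concentration at which that species is counted. Does changing it move the number? The harmonic treatment now comes to a 32.2 kcal/mol barrier in free energy (harmonic, 1 M) above the reactant at its lowest located minimum at ωB97M-V/def2-TZVP//B3LYP-D3(BJ)/def2-SVP in the gas phase. The treatment after Grimme comes to a 32.4 kcal/mol barrier in free energy (low modes after Grimme, 1 M) above the reactant at its lowest located minimum at ωB97M-V/def2-TZVP//B3LYP-D3(BJ)/def2-SVP in the gas phase.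

One doubt remains: the zero of the count. This step involves one molecule, so no complex of two partners enters the question. Does the path itself offer a second place to start? The calculation yields a 34.4 kcal/mol barrier in electronic energy above the minimum at the reactant end of the path at ωB97M-V/def2-TZVP//B3LYP-D3(BJ)/def2-SVP in the gas phase.

Where does the step lead? The opening carries a 5.0 kcal/mol reaction energy in electronic energy between the minima at the two ends of the path at ωB97M-V/def2-TZVP//B3LYP-D3(BJ)/def2-SVP in the gas phase. The geometry level reports a 0.9 kcal/mol reaction energy in electronic energy between the minima at the two ends of the path at B3LYP-D3(BJ)/def2-SVP in the gas phase.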